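Question: how high is the barrier of the step `CC(=O)/[CH:9]=[N+:6](/C)[O-:8].COC[N:7]=[CH2:2]>>COC[N:7]1[C@H:9](C(C)=O)[N:6](C)[O:8][CH2:2]1` in two kinds of calculation on the same geometries, and what is to be allowed for on a next step of its class?

In the left-hand molecule, C9 carries an acetyl group and one hydrogen and is joined by a double bond to N6. N6 carries a methyl group and O8, with a formal positive charge on N6 and a formal negative charge on O8. In the right-hand molecule, N7 carries a methoxymethyl group and is joined by a double bond to C2, a methylene end with two hydrogens. As drawn, from left to right, this step is a 1,3-dipolar cycloaddition of a nitrone to an imine.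

The reacting atoms of the left-hand molecule are the chain C9, N6, O8, whose two ends are C9 and O8. Those of the right-hand molecule are N7 and C2. C9 meets N7, and O8 meets C2. Two bonds form: C9-N7 and O8-C2. C9-N6 drops to a single bond, and N7-C2 drops to a single bond. The acetyl group stays on C9, the methyl group on N6 and the methoxymethyl group on N7, and none of the bonds to these groups is among those that change. The transition state is exo, with the acetyl carbonyl group s-trans to the reacting C9-N6 double bond, and at it C9, N6, O8, C2 and N7 form a ring of five atoms. The product holds a new five-membered ring in the sequence N7, C9, N6, O8, C2. It carries no formal charges, and C9, drawn with a defined configuration, is now a stereocentre.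

Counted from the separated molecules: electronic energies, gas phase, geometries from B3LYP-D3(BJ)/def2-SVP throughout. Between B3LYP-D3(BJ)/def2-SVP and ωB97M-V/def2-TZVP this step's barrier moves by +3.6 kcal/mol: from 9.6 kcal/mol to 13.2 kcal/mol. In its class, 63 steps computed alike, the same change comes to +3.3 kcal/mol in the median and to between +2.1 kcal/mol and +4.5 kcal/mol in eight of ten: this step lies inside that span. For a next step of this class computed alike: add the class's median to the barrier at B3LYP-D3(BJ)/def2-SVP and allow for 1.2 kcal/mol: in eight of ten or more of these steps the sum lay that near the barrier at ωB97M-V/def2-TZVP. For this step the sum is 12.9 kcal/mol and the barrier at ωB97M-V/def2-TZVP 13.2 kcal/mol: 0.3 kcal/mol apart, within the allowance; without the median added the miss is 3.6 kcal/mol; this step is one of the 63 steps counted.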